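Which bonds change when the two molecules of this step join into one ring, and how do its two sides compare?

The ring of five atoms in which the bonds change is drawn with its labels in `[CH:3]#[N+:8][O-:2].COC(=O)[C:4]#[N:1]>>COC(=O)[c:4]1[o:2][n:8][cH:3][n:1]1`. The step drawn here, read from left to right, is a 1,3-dipolar cycloaddition of a nitrile oxide to a cyano group. The nitrile oxide `[CH:3]#[N+:8][O-:2]` carries a hydrogen on C3, a positive formal charge on N8 and a negative one on O2. The second reactant, `COC(=O)[C:4]#[N:1]`, is methyl cyanoformate: its cyano group, C4 and N1, bears a methyl ester group on C4. The nitrile oxide supplies three of the ring atoms, C3, N8 and O2, and the cyano group the other two, C4 and N1. On the product side stands `COC(=O)[c:4]1[n:1][cH:3][n:8][o:2]1`, an oxadiazole with no formal charges. Two bonds are new there: C3-N1 forms between the carbon of the nitrile oxide and the cyano nitrogen, and O2-C4 forms between the oxygen and the cyano carbon. C3-N8 and N1-C4, triple bonds on the left, are ring bonds of the oxadiazole on the right.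

In this class two molecules become one; both reaction energies are differences between the separate, relaxed molecules of the two sides, product side less reactant side; geometries, harmonic frequencies and energies are all computed at B3LYP-D3(BJ)/def2-SVP in the gas phase; 298.15 K, every species an ideal gas at 1 atm. For this step the calculation gives a reaction energy of -56.9 kcal/mol in electronic energy and of -39.9 kcal/mol in free energy: its correction is +17.0 kcal/mol. By itself the entropy term is +13.4 kcal/mol: of two molecules' translation and rotation only one molecule's is left in the product; the remaining +3.6 kcal/mol of the correction comes from zero-point energy and thermal enthalpy. Over 22,021 computed steps of every class in which two molecules become one (up to 28 non-hydrogen atoms), the middle one of the corrections is +18.1 kcal/mol; four in five stay between +16.1 kcal/mol and +19.7 kcal/mol; for a step whose class is not counted, that gives: electronic reaction energy plus 18.1 kcal/mol, margin 2.0 kcal/mol. That margin comes from the classes counted, most of them cycloadditions, and does not hold for every class: many steps that join two molecules add only about 15 kcal/mol. In this one class 66 steps are counted: median correction +17.4 kcal/mol, four fifths of them between +16.2 kcal/mol and +18.4 kcal/mol; this step's own correction lies inside that range. With the class known, add 17.4 kcal/mol to a further step's electronic reaction energy to get the one in free energy, with a margin of 1.2 kcal/mol (how far that range reaches from its median); both margins are on the correction between the two kinds of energy, neither on the level's own error. Here the rule by the count of molecules yields -38.8 kcal/mol and the calculation -39.9 kcal/mol: a gap of 1.1 kcal/mol, inside that rule's margin of 2.0 kcal/mol. The class's rule, worked likewise: -56.9 kcal/mol plus 17.4 kcal/mol gives -39.5 kcal/mol, 0.4 kcal/mol from the computed -39.9 kcal/mol, inside the class's margin of 1.2 kcal/mol; on this step the class's rule is the closer of the two.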